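`C[C:2](CO)=[CH2:7].N#Cc1cccc([C:5](=[O:4])[O:1][OH:10])c1`

What happens, bond by bond, when this alkene meets this peracid, and how high is the climb?

Good question, so start with what the drawing tells you. In the alkene, C2 carries a methyl group and a hydroxymethyl group, and it is double-bonded to C7, a methylene end. In the peracid, C5 sits on a benzene ring that also carries a cyano group. C5 has a double bond to O4 and a single bond to O1, and O1 is joined to O10, which bears H10. Here is the reaction as drawn: `C[C:2](CO)=[CH2:7].N#Cc1cccc([C:5](=[O:4])[O:1][OH:10])c1>>C[C@@:2]1(CO)[CH2:7][O:10]1.N#Cc1cccc([C:5]([OH:4])=[O:1])c1`.

The step drawn here, read from left to right, is an epoxidation of an alkene by a peracid (the Prilezhaev reaction).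

Now compare the two sides. On the right, O10 is bonded to both C2 and C7, so C7-O10 and C2-O10 form. O10-O1 breaks and O10-H10 breaks. The former H10 now sits on O4, so H10-O4 forms. That makes three bonds that form and two that break.

What would one expect from the structures alone? The forecaster reasoned that the methyl and hydroxymethyl groups on C2 would make the double bond a willing nucleophile toward O10. The forecaster argued that the cyano group would speed the transfer too. The forecaster judged that both effects would lower the barrier. The forecaster expected the O10-O1 cleavage to lead and the hydrogen transfer to trail. The forecaster reasoned that the transition state would be early because the forming carbon-oxygen bonds would still be long. The forecaster pictured one uninterrupted motion through one transition state.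

Now to the calculation. The bond orders are of Wiberg's kind, in the IAO basis and the charges are IAO charges. What follows is electronic energy at B3LYP-D3(BJ)/def2-SVP in the gas phase, with each barrier counted from the complex of the two partners, wherever nothing else is named.

Start with O10 and its neighbours. In the calculation, once 3% of the stretch of the path in which the bonds change lies behind, the electronic energy at B3LYP-D3(BJ)/def2-SVP in the gas phase has come to 9.0 kcal/mol above the complex of the two partners; C7-O10 measures 2.41 Å (bond order 0.07), C2-O10 measures 2.52 Å (0.05), H10-O4 measures 1.74 Å (0.10), O10-H10 measures 0.99 Å (0.75), O10-O1 measures 1.51 Å (0.88).

Where does the transition state lie? 34% of the stretch of the path in which the bonds change lies before the transition state.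

How high is it? The calculation gives a barrier that comes to 24.0 kcal/mol in electronic energy above the complex of the two partners at ωB97M-V/def2-TZVP//B3LYP-D3(BJ)/def2-SVP in the gas phase. The path itself has a barrier that comes to 15.6 kcal/mol in electronic energy above the complex of the two partners at B3LYP-D3(BJ)/def2-SVP in the gas phase. The blind forecast of 15.0 kcal/mol for the barrier in electronic energy above the complex of the two partners at B3LYP-D3(BJ)/def2-SVP in the gas phase lies 0.6 kcal/mol under the calculated value and counts as a hit.

Now the position of the saddle point. The blind forecast that the transition state would be early holds: at the transition state the several forming and breaking bonds stand, on average, at 24% of their change in bond order; under 40% counts as early and over 60% as late, so it is early; the per cent of the stretch measures something else, the place on the way. Compare O10-O1 with O10-H10 there. At the transition state, O10-O1 is further along than O10-H10.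

Do the bonds change together or one after the other? The blind forecast that O10-O1 would change before H10-O4 along the path holds: along the path H10-O4 lags behind O10-O1. For the bonds at O10, O10-O1 is half changed at 38% of the stretch of the path in which the bonds change, C7-O10 is half changed at 47% of that stretch and C2-O10 is half changed at 66% of that stretch. At H10, along the path H10-O4 and O10-H10 change together. As for the shape of the whole path, the blind forecast that the path would run in one stage holds: along the path the bonds change in one stage.

Now look at H10, set between O10 and O4. Once 99% of the stretch of the path in which the bonds change lies behind, the electronic energy at B3LYP-D3(BJ)/def2-SVP in the gas phase has come to 30.2 kcal/mol below the complex of the two partners; C7-O10 measures 1.47 Å (bond order 0.91), C2-O10 measures 1.73 Å (0.74), H10-O4 measures 1.03 Å (0.67), O10-H10 measures 1.56 Å (0.18), O10-O1 measures 2.34 Å (0.02).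

At 99% of that stretch the path is not yet at its end: the energy there lies 32.3 kcal/mol above the minimum at the product end of the path. The step has a -62.5 kcal/mol reaction energy in electronic energy between the minima at the two ends of the path at B3LYP-D3(BJ)/def2-SVP in the gas phase.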